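Step to keep in mind: `c1ccc([C:10]2=[CH:2][CH2:1][CH2:7][CH:5]=[CH:11]2)nc1.[CH:12]#[CH:9]>>c1ccc(-[c:10]2[cH:11][cH:5][cH:7][cH:1][cH:2]2)nc1.[CH2:12]=[CH2:9]`. As drawn, from left to right, this step is a transfer of two hydrogens from a cyclohexadiene to an alkyne, drawn as one step.

Bonds to make: H1-C12 and H7-C9. Bonds to break: H1-C1 and C7-H7. H1 passes from C1 to C12, and H7 passes from C7 to C9. The left side holds two molecules. One is `[CH:5]1=[CH:11][C:10](c2ccccn2)=[CH:2][CH2:1][CH2:7]1`, a six-membered carbon ring with two double bonds and a pyridine ring attached. The other is ethyne, `[CH:12]#[CH:9]`. In the carbon ring, C1 and C7 are bonded neighbours, and each carries a second hydrogen beside the one it gives up. C1 is also bonded to C2, and C7 to C5. The ring double bonds are drawn at C10-C2 and C5-C11, with the single bond C11-C10 between them. The pyridine ring stands on C10, joined through its carbon next to the nitrogen. C12 and C9 share a triple bond and carry one hydrogen each. The right side holds `[cH:7]1[cH:5][cH:11][c:10](-c2ccccn2)[cH:2][cH:1]1`, a benzene ring joined to a pyridine ring, and ethene, `[CH2:12]=[CH2:9]`. C1-C7, single on the left, gains double-bond character in the benzene ring, where C1 and C7 carry one hydrogen each. C12-C9 is drawn double in ethene, with the former H1 on C12 and the former H7 on C9.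

A reaction energy is the difference between the separate, relaxed molecules of the two sides; all energies are electronic energies in the gas phase; one set of geometries, optimised at B3LYP-D3(BJ)/def2-SVP, serves both levels. This step's reaction energy is -55.6 kcal/mol at B3LYP-D3(BJ)/def2-SVP and -54.2 kcal/mol at B3LYP-D3(BJ)/def2-TZVP: the reaction energy shifts by +1.4 kcal/mol. Within the class, over 46 counted steps, the median shift is +0.9 kcal/mol and eight of ten fall between +0.6 kcal/mol and +1.4 kcal/mol; this step is among those counted and lies at the upper end of that span. With a further step of this class in hand, the class's rule gives that step's reaction energy at B3LYP-D3(BJ)/def2-TZVP as the one at B3LYP-D3(BJ)/def2-SVP plus 0.9 kcal/mol, usually to within 0.5 kcal/mol, that span's farthest reach from its median; that margin is on the change of level alone; in this class the margin exceeds half of the median shift (0.5 kcal/mol against 0.9 kcal/mol): eight of ten counted steps shift the same way, by anything from +0.6 kcal/mol to +1.4 kcal/mol, so the rule gives the direction rather than the size. Applied to this step, the rule turns -55.6 kcal/mol into -54.7 kcal/mol (plus 0.9 kcal/mol); the value computed at B3LYP-D3(BJ)/def2-TZVP is -54.2 kcal/mol; the difference, 0.5 kcal/mol, is inside the margin; the rule aside, 1.4 kcal/mol separates the value at B3LYP-D3(BJ)/def2-SVP from the value at B3LYP-D3(BJ)/def2-TZVP.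

How often such an estimate holds was counted on some computed cases of the class; for further cases it may hold less often.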